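In the step `CO[C@@H]1[C@@H](C)[C@:2]2(C)[N:8]=[CH:3][C@H:7]1[N:4]=[N:6]2>>CO[C@@H]1[C@@H](C)[C:2](C)=[N:8][CH:3]=[CH:7]1.[N:4]#[N:6]`, the bridgehead C2 carries a methyl group and the bridgehead C7 a hydrogen. The ring carbon next to C2 bears a second methyl group, and the ring carbon next to C7 bears a methoxy group. Three two-atom bridges join C2 and C7: the imine unit of N8 and C3, the azo unit of N4 and N6, and the two saturated carbons with those substituents.

The step drawn here, read from left to right, is a retro-Diels-Alder loss of dinitrogen from the bicyclic adduct of an azine and an alkene.

Comparing the two sides, C2-N6 and N4-C7 break, and the two nitrogens leave as dinitrogen. C2-N8 rises to a double bond, C7-C3 rises to a double bond, N4-N6 rises to a triple bond, and C3-N8 drops to a single bond.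

The forecaster reasoned that both carbon-nitrogen bonds would have to stretch on the way to the saddle point, and that this stretching should set the barrier. The forecaster reasoned that the release of dinitrogen should supply the driving force, and that the gain in conjugation in the ring should add to it.

How high is the climb, and where does the path end? Throughout, energies are given in electronic energy at ωB97M-V/def2-TZVP//B3LYP-D3(BJ)/def2-SVP in the gas phase, unless something else is named, and a barrier is counted from the reactant at its lowest located minimum. For the loss of dinitrogen from `CO[C@@H]1[C@@H](C)[C@]2(C)N=C[C@H]1N=N2`, the calculation gives a barrier of 10.2 kcal/mol in electronic energy above the reactant at its lowest located minimum at ωB97M-V/def2-TZVP//B3LYP-D3(BJ)/def2-SVP in the gas phase. On the height of this climb, the blind forecast of 31.0 kcal/mol for the barrier in electronic energy above the reactant at its lowest located minimum at ωB97M-V/def2-TZVP//B3LYP-D3(BJ)/def2-SVP in the gas phase was 20.8 kcal/mol too high.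

The same geometries can be carried through other functionals and basis sets. Keeping the structures of the saddle point and of the minima on both sides as B3LYP-D3(BJ)/def2-SVP gave them, the barrier in electronic energy above the reactant at its lowest located minimum in the gas phase is 6.9 kcal/mol at B3LYP-D3(BJ)/def2-SVP, 6.7 kcal/mol at B3LYP-D3(BJ)/6-31G(d), 9.7 kcal/mol at M06-2X/6-31G(d), 10.6 kcal/mol at ωB97X-D/6-311+G(d,p) and 10.2 kcal/mol at ωB97M-V/def2-TZVP. Each of these values can then be read against the method that supplied the geometries. First, set against B3LYP-D3(BJ)/def2-SVP, B3LYP-D3(BJ)/6-31G(d)//B3LYP-D3(BJ)/def2-SVP moves the barrier, counted from the reactant at its lowest located minimum, by 0.2 kcal/mol, which counts as about the same, both in electronic energy in the gas phase. Next, set against B3LYP-D3(BJ)/def2-SVP, M06-2X/6-31G(d)//B3LYP-D3(BJ)/def2-SVP raises the barrier, counted from the reactant at its lowest located minimum, by 2.8 kcal/mol, both in electronic energy in the gas phase. Then, set against B3LYP-D3(BJ)/def2-SVP, ωB97X-D/6-311+G(d,p)//B3LYP-D3(BJ)/def2-SVP raises the barrier, counted from the reactant at its lowest located minimum, by 3.7 kcal/mol, both in electronic energy in the gas phase.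

The step ends in `CO[C@H]1C=CN=C(C)[C@@H]1C`, with `N#N` set free. The method behind the geometries assigns this path a reaction energy of -33.4 kcal/mol in electronic energy between the minima at the two ends of the path at B3LYP-D3(BJ)/def2-SVP in the gas phase. The reference method gives a reaction energy of -35.4 kcal/mol in electronic energy between the minima at the two ends of the path at ωB97M-V/def2-TZVP//B3LYP-D3(BJ)/def2-SVP in the gas phase. Beside it stands a reaction energy of -35.0 kcal/mol in electronic energy between the separate, relaxed molecules of the two sides at ωB97M-V/def2-TZVP//B3LYP-D3(BJ)/def2-SVP in the gas phase. As for the overall energy change, the blind forecast of -46.0 kcal/mol for the reaction energy in electronic energy between the separate, relaxed molecules of the two sides at ωB97M-V/def2-TZVP//B3LYP-D3(BJ)/def2-SVP in the gas phase was 11.0 kcal/mol too low.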